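The bonds to be made and broken can be read from the reaction as drawn, `C/[CH:5]=[CH:2]/[N-:1][N+:6]#[C:3]c1ccccc1F>>C[C@H:5]1[CH:2]=[N:1][N:6]=[C:3]1c1ccccc1F`. The step drawn here, read from left to right, is a 1,5-electrocyclisation of an N-vinyl nitrile imine. On the product side C3-C5 is the new bond, and it joins the two ends of the reacting chain. The drawing marks no bond between two atoms as broken; the other changes are changes of drawn bond multiplicity. N1-C2 rises to a double bond and C2-C5 drops to a single bond, while C3-N6, drawn as a triple bond in the reactant, is drawn as a double bond in the product. The reactant is an open-chain molecule with two formal charges, minus on N1 and plus on N6. The product is a neutral five-membered ring in which C5, C2, N1, N6 and C3 stand in that sequence. C3 carries a phenyl ring with a fluorine on its ortho carbon. C2 bears one hydrogen. C5 bears a methyl group and one hydrogen; in the reactant its methyl group is trans to N1 across C2-C5, and in the product C5 is a ring carbon with four single bonds and a drawn configuration.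
The geometries come from B3LYP-D3(BJ)/def2-SVP and stay the same at both levels; the energies are electronic, in the gas phase; by reaction energy is meant the difference between the reactant and the product, each at its lowest located minimum. This step's reaction energy is -37.0 kcal/mol at B3LYP-D3(BJ)/def2-SVP and -50.1 kcal/mol at ωB97M-V/def2-TZVP: the reaction energy shifts by -13.1 kcal/mol. Within the class, over 153 counted steps, the shift has a median of -11.4 kcal/mol, eight of ten from -12.7 kcal/mol to -10.4 kcal/mol; this step, one of those counted, lies under that span. On a further step of the class, take 11.4 kcal/mol off the value at B3LYP-D3(BJ)/def2-SVP, and the result estimates that step's reaction energy at ωB97M-V/def2-TZVP, allowing 1.3 kcal/mol, as far as that span reaches from the median; it is the shift's spread that the margin measures: how near either level comes to the true value is another matter. On this step: -37.0 kcal/mol less 11.4 kcal/mol gives -48.4 kcal/mol, where ωB97M-V/def2-TZVP gives -50.1 kcal/mol; the difference, 1.7 kcal/mol, is outside the margin; taken over unchanged, the value at B3LYP-D3(BJ)/def2-SVP would lie 13.1 kcal/mol from the one at ωB97M-V/def2-TZVP.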